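In the reaction `CC(C)(C)/[CH:2]=[CH:7]/[C+](Cl)[CH:8]=[CH2:5]>>CC(C)(C)[C@@H:2]1[CH2:5][CH+:8]C(Cl)=[CH:7]1`, the two ends of the five-carbon chain carry different groups: C2 bears a tert-butyl group and one hydrogen, while C5 is a bare methylene end. As drawn, from left to right, this step is a 4 pi electrocyclic ring closure of a pentadienyl cation. The reactant is an open-chain cation with nine carbon atoms, four of them in the tert-butyl group. Its chain runs C2, C7, a central carbon, C8, C5. The central carbon bears the chlorine and the formal positive charge, and it carries no hydrogen. It is joined by single bonds to C7 and to C8, each of which bears one hydrogen. Double bonds are drawn between C2 and C7 and between C8 and C5, one on either side of the cationic centre. The C2-C7 double bond is drawn trans, with the tert-butyl group and the central carbon on opposite sides of it. The new bond C5-C2 joins the two chain ends and closes a five-membered ring made up of C2, C5, C8, the central carbon and C7. C5-C8 drops to a single bond, and C7-C2 drops to a single bond. No bond breaks outright, and the chlorine and the tert-butyl group remain on their original carbons. The product is a cyclopentenyl cation in which C2 is a stereocentre, drawn in one configuration, and C5 is a ring methylene. As drawn, the formal positive charge stands on C8, and the one ring double bond links the chlorine-bearing carbon to C7. Both barriers are electronic energies in the gas phase, counted from the reactant at its lowest located minimum, on geometries from B3LYP-D3(BJ)/def2-SVP. Between B3LYP-D3(BJ)/def2-SVP and ωB97M-V/def2-TZVP this step's barrier moves by -4.4 kcal/mol: from 17.5 kcal/mol to 13.1 kcal/mol. Its class, 87 steps computed alike, has a median of -2.1 kcal/mol for that change, with eight of ten from -4.3 kcal/mol to -0.3 kcal/mol: this step lies under the lower end of that span. For a next step of this class computed alike: add the class's median to the barrier at B3LYP-D3(BJ)/def2-SVP and allow for 2.2 kcal/mol: in eight of ten or more of these steps the sum lay that near the barrier at ωB97M-V/def2-TZVP. On this step itself 17.5 kcal/mol with the median added gives 15.4 kcal/mol, 2.3 kcal/mol from the 13.1 kcal/mol at ωB97M-V/def2-TZVP: outside that allowance; without the median added the miss is 4.4 kcal/mol; this step is itself among the 87 steps counted.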